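`O=C1CC[N+:1](=[CH2:9])[N-:7]1.CCC[CH:5]=[CH2:8]>>CCC[C@H:5]1[CH2:9][N:1]2CCC(=O)[N:7]2[CH2:8]1`

`O=C1CC[N+:1](=[CH2:9])[N-:7]1.CC(C)O[CH:5]=[CH2:8]>>CC(C)O[C@@H:5]1[CH2:9][N:1]2CCC(=O)[N:7]2[CH2:8]1`

Taken from left to right as drawn, each of the two reactions is a 1,3-dipolar cycloaddition of an azomethine imine to an alkene.

The propyl member and the isopropoxy member start from the same azomethine imine, a five-membered ring holding two neighbouring nitrogens and a carbonyl group. In it, N1 carries the positive charge and a double bond out to the methylene carbon C9, while N7, bonded to the carbonyl carbon, carries the negative charge. Its partner on the left-hand side is in each case a terminal alkene, with C8 as the methylene end and C5 as the carbon bearing the group. The right-hand side of each reaction holds one neutral bicyclic product. Two bonds form, C9-C5 and N7-C8. C9-N1 drops to a single bond, and so does C5-C8. No bond is lost altogether, and both formal charges are gone. A second five-membered ring has closed onto the old one, and the two rings share the nitrogen-nitrogen bond. The one group changed stands on C5: a propyl chain, attached through carbon, in the propyl member, and an isopropoxy group, attached through its oxygen, in the isopropoxy member. On the left-hand side it sits on an alkene carbon whose bonds change; on the right-hand side it sits on that same atom, now a ring carbon bonded to C8 and C9.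

The reaction energies compared are electronic ones, from the single level B3LYP-D3(BJ)/def2-SVP; in the solvent model no structure is relaxed again: reactants and products stand as optimised in the gas phase; one definition serves both members: right-hand side less left-hand side, taken between the separate, relaxed molecules of the two sides; two reaction energies within 1.0 kcal/mol of each other are too close to call; otherwise the more negative one is named as the lower.

The propyl member has a reaction energy of -42.9 kcal/mol in the gas phase, the isopropoxy member one of -39.2 kcal/mol: the propyl member is lower in reaction energy by 3.7 kcal/mol.

For the reaction energy in a conductor-like polarizable continuum model of acetonitrile the calculation returns -36.8 kcal/mol for the propyl member and -32.1 kcal/mol for the isopropoxy member; the propyl member's reaction energy is the lower of the two, by 4.7 kcal/mol.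

Subtracting the propyl member's reaction energy from the isopropoxy member's gives the energy of a formal exchange: the isopropoxy member's reaction forwards, the propyl member's backwards.

The propyl member's reaction energy shifts by +6.1 kcal/mol between the gas phase and the conductor-like model of acetonitrile; the isopropoxy member's shifts by +7.1 kcal/mol; the difference reads +3.7 kcal/mol in the gas phase and +4.7 kcal/mol in the conductor-like model of acetonitrile and so changes by 1.0 kcal/mol.

Within the class (288 counted pairs from 303 reactions), by size, reaction energies shift by 5.5 kcal/mol in the median and differences change by 0.8 kcal/mol; eight in ten differences change by no more than 1.6 kcal/mol; 200 pairs can be ranked in the gas phase, and in the conductor-like model of acetonitrile the ranking is unchanged in 165, reversed in 3 and lost, as too close, in 32; this pair is one of the pairs counted for the class.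

In the case of one more pair from this class, the difference in the gas phase serves as the estimate in the conductor-like model of acetonitrile, to within 1.6 kcal/mol eight times out of ten; of the 200 ranked pairs the ranking survives in 165; one reaction energy alone shifts by 5.5 kcal/mol in the median, at least double the 0.8 kcal/mol of a difference; whether the continuum model is right in itself, these counts do not say.

Carried over unchanged, this pair's difference would be off by 1.0 kcal/mol, within the 1.6 kcal/mol allowed; in the gas phase as in the conductor-like model of acetonitrile, the lower reaction energy belongs to the propyl member.

How often such an estimate holds was counted on some computed cases of the class; for further cases it may hold less often.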